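Study notes, to reread later: `n1(nc(n[c:6]1[O-:3])-c1ccccc1)C.c1(ccc([CH2:5][Br:9])cc1)F>>c1ccc(-c2nn([c:6]([O:3][CH2:5]c3ccc(cc3)F)n2)C)cc1.[Br-:9]`.

The forecaster reasoned that the anionic O3 would attack C5 from the back and that bromide would leave from the opposite side. It pictured C5 as nearly planar at the saddle point. The forecaster reasoned that the charge of the oxide would spread into the ring nitrogens and the phenyl-bearing ring. It judged the oxide to look like an amidate or phenoxide more than a hard alkoxide. That should make it less basic and less eager than a localized alkoxide, and the barrier should sit somewhat higher than for a bare alkoxide. The forecaster thought the benzylic carbon would help in the opposite direction. The aromatic ring was expected to overlap with the forming and breaking bonds at the transition state. Bromide should be a very good leaving group, and the para fluorine should have only a small effect. The forecaster assumed that contacts between the oxygen and nearby hydrogens would be partly given up at the saddle point. The forecaster concluded with a single figure for the free energy barrier. The forecaster reasoned that the step should be clearly exergonic, with a delocalized anion giving up more than bromide costs. It argued that this would make the transition state early to moderately early. It expected C5-Br9 to be stretched there and O3-C5 to remain long, with one figure guessed for each.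

In kind, the step is an SN2 attack on an alkyl halide by an aryloxide.

As drawn, O3-C5 forms and C5-Br9 breaks. C6 carries O3 on both sides of the arrow, and C5 carries the fluorophenyl ring on both sides. In the products O3 is bonded to C6 and C5, and the bromine stands alone as bromide.

How high is the climb?

The origin of structures and energies is the neural network potential OrbMol v2.

Barriers count from the two partners' complex, as gas-phase free energy (298 K, 1 atm, low modes after Grimme), except where stated.

The climb comes out in the calculation as a 14.4 kcal/mol barrier. A single starting conformer underlies the barrier.

The blind forecast of 9.0 kcal/mol for the barrier ended up 5.4 kcal/mol too low.

Next, the transition state itself. Charges and Wiberg bond orders stem from GFN2-xTB.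

The optimised structure has O3-C5-Br9 at 166° at the saddle point.

For the forming bond, the saddle point shows an O3-C5 length of 2.05 Å at the transition state.

The forecast of 2.05 Å for O3-C5 turned out right to the printed digit.

That same bond carries a bond order of 0.29 for O3-C5, and the neighbouring bond on the ring side has a bond order of 1.32 for C6-O3. The product shows an O3-C5 length of 1.44 Å at the path's product end.

Now the breaking bond, which carries a bond order of 0.47 for C5-Br9 at the transition state. The fluorobenzyl bromide has C5-Br9 measuring 1.98 Å at the start of the path, and the saddle point has C5-Br9 measuring 2.49 Å in the transition structure.

The forecast of 2.33 Å for C5-Br9 lay 0.16 Å too short. The potential approximates ωB97M-V with def2-TZVPD.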